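As drawn, `C/[N:2]=[C:3](C(F)F)/[CH:6]=[CH:5]\[O:1][SiH:7](C)C>>C[N:2](/[C:3](C(F)F)=[CH:6]\[CH:5]=[O:1])[SiH:7](C)C`, the reactant carries a dimethylsilyl group, Si7 with its one hydrogen and two methyl groups, on O1, and O1 stands on C5. The chain runs on from C5 through C6 to C3 and ends at N2, a nitrogen with a methyl group and a double bond to C3. C3 bears the difluoromethyl group, C5 and C6 bear one hydrogen each, and C3 and O1 are drawn on the same side of the double bond between C5 and C6. The step drawn here, read from left to right, is a 1,5-shift of a silyl group from oxygen to nitrogen. The O1-Si7 bond breaks and the N2-Si7 bond forms. Between those two ends of the chain, C5-O1 rises to a double bond, C3-C6 rises to a double bond, N2-C3 drops to a single bond and C6-C5 drops to a single bond. New in the product are a carbonyl group at C5, with O1 now bearing C5 alone, a nitrogen N2 that bears Si7, its methyl group and C3 through single bonds, and a double bond from C3 to C6, with N2 and C5 drawn on the same side of it. On geometries from B3LYP-D3(BJ)/def2-SVP throughout: electronic energies in the gas phase, with barriers from the reactant at its lowest located minimum. -1.0 kcal/mol: by so much this step's barrier moves from B3LYP/def2-SVP, 4.8 kcal/mol, to B3LYP-D3(BJ)/def2-SVP, 3.8 kcal/mol. The 64 steps of its class computed alike show -1.5 kcal/mol in the median for that change, eight of ten between -4.2 kcal/mol and -0.7 kcal/mol: this step lies inside that span. The class's median move, -1.5 kcal/mol, is smaller than the allowance, so it is the allowance that counts; for a next step computed alike expect the barrier at B3LYP-D3(BJ)/def2-SVP within 2.7 kcal/mol of its barrier at B3LYP/def2-SVP plus the class's median: of the steps counted, eight of ten or more bear that out. If nothing is added, this step's barrier at B3LYP/def2-SVP is 1.0 kcal/mol off the one at B3LYP-D3(BJ)/def2-SVP; the sum with the median, 3.3 kcal/mol, is 0.5 kcal/mol off, within the allowance. This step belongs to the 64 steps counted.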